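What does the step `Cl/[CH:9]=[CH:6]\[O:8][CH2:3][CH:2]=[CH2:1]>>Cl[C@@H:9]([CH2:1][CH:2]=[CH2:3])[CH:6]=[O:8]` do to its bonds, and how high is its barrier?

The ring of the reacting atoms at the saddle point has six atoms and is a chair: C9, C1, C2, C3, O8 and C6, in that order around the ring. Five of its sides are bonds present in the reactant, and the sixth, between C9 and C1, is the new one.

Read the reactant from the oxygen outward. It is an ether, and O8 carries a carbon group on each side. On one side stands an allyl group: C3 is the methylene carbon bonded to O8, C2 is the next carbon, and C1 is the methylene end of the C2-C1 double bond. On the other side stands a chlorovinyl group: C6 is bonded to O8, and the C9-C6 double bond carries the chlorine at C9. C9 and C1 stand at the two ends of the six-atom chain C9, C6, O8, C3, C2, C1.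

Now the product. It is an aldehyde: C6 bears O8 as the carbonyl oxygen. C9 bears chlorine, hydrogen, C1 and C6, and it is a stereocentre. The allyl group now hangs on C9 through C1, with its double bond at the far side between C3 and C2.

Setting the two structures side by side gives the changes. C9-C1 forms and O8-C3 breaks in the same step. C9-C6 drops to a single bond, and C2-C1 drops to a single bond. C6-O8 rises to a double bond, and C3-C2 rises to a double bond. The chlorine stays on C9, and its bond is on neither list of changes.

Each number in a solvent rests on single points at the gas-phase geometries, in electronic energy at B3LYP-D3(BJ)/def2-SVP, and is set against the gas phase; the barrier is counted from the minimum at the reactant end of the path; up to 0.5 kcal/mol counts as about the same. The calculation gives the step a barrier of 26.3 kcal/mol in the gas phase. For acetonitrile, the conductor-like model lowers the barrier by 0.6 kcal/mol; SMD lowers it by 0.6 kcal/mol. For toluene, the conductor-like model lowers the barrier by 0.3 kcal/mol; SMD lowers it by 0.5 kcal/mol: both count as about the same as in the gas phase. Acetonitrile and toluene leave the barrier about where the other does, 0.3 kcal/mol apart, both in the conductor-like model. Charges are IAO charges. The labelled atoms are the allyl carbons C1, C2 and C3, the oxygen O8, and the vinyl carbons C6 and C9; at them C9-C1 forms, O8-C3 breaks, C6-O8 and C3-C2 rise to double bonds, and C9-C6 and C2-C1 drop to single bonds. At the transition state the labelled atoms bear 0.18 e more charge, signs aside, than at the reactant end of the path. Take 100 steps computed alike whose labelled atoms bear over 0.10 e more charge, signs aside, at the transition state: acetonitrile in the conductor-like model lowers the barrier in 64 of them, leaves it about the same in 20 and raises it in 16; this step is among the 64 with the lower barrier; in SMD acetonitrile lowers this step's barrier.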